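At the saddle point of this step, which of the bonds that form and break has come furthest? The reaction is `FC(F)(F)[C:1]#[CH:2].C[B:7](Br)[Br:6]>>C[B:7](Br)/[C:1](C(F)(F)F)=[CH:2]\[Br:6]`. The step drawn here, read from left to right, is a haloboration of an alkyne, boron and the halogen adding to one side over four centres. Partner A is `[CH:2]#[C:1]C(F)(F)F`, which bears C1 and C2, and partner B is `C[B:7](Br)[Br:6]`, which bears Br6 and B7.

C1 carries the trifluoromethyl group, and C2 carries the terminal hydrogen. B7 carries a methyl group and two bromine atoms: Br6 migrates, while the other stays on boron. Two bonds form, C1-B7 and C2-Br6, and one breaks, B7-Br6. C1-C2 is drawn triple on the left and double on the right. Boron has to reach one carbon of the triple bond while Br6 has to reach its neighbour. Does that happen through an intermediate, or in a single passage? Along the path the bonds change in one stage.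

How long are the three bonds at the saddle point? The optimised structure has 1.83 Å for C1-B7 and 2.73 Å for C2-Br6 and 2.08 Å for B7-Br6 at the transition state. For comparison, the path begins with a B7-Br6 distance of 1.93 Å at the reactant end of the path and finishes with a C1-B7 distance of 1.58 Å at the product end of the path and a C2-Br6 distance of 1.89 Å.

Distances alone leave open how far each bond has come in electronic terms. Bond orders are Wiberg bond orders in the IAO basis and charges are IAO charges, at B3LYP-D3(BJ)/def2-SVP. On that measure, C1-B7 has made 52% of its change in bond order at the transition state, C2-Br6 has made 13% of its change in bond order and B7-Br6 has made 30% of its change in bond order. At the transition state, C1-B7 is further along than C2-Br6, and C1-B7 is further along than B7-Br6 at the transition state. Where between reactant and product does this structure lie? The saddle point is early.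

Which partner gives electrons as the two meet? The frontier orbitals come in here: the gap from the HOMO of partner A to the LUMO of partner B at B3LYP-D3(BJ)/def2-SVP, 7.3 eV, and the gap from the HOMO of partner B to the LUMO of partner A at B3LYP-D3(BJ)/def2-SVP, 7.4 eV, are about the same. The charges carry the matter on: partner A has given up 0.23 e of charge at the transition state, and partner B has taken up 0.23 e of charge at the transition state. C2, the carbon that receives bromine, carries a charge of -0.13 e on C2 at the reactant end of the path and then a charge of 0.03 e on C2 at the transition state. The migrating atom Br6 carries a charge of -0.03 e on Br6 at the reactant end of the path and then a charge of -0.15 e on Br6 at the transition state.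

Now the energies. What follows is electronic energy at ωB97X-D/def2-TZVP on geometries from B3LYP-D3(BJ)/def2-SVP in the gas phase, with each barrier counted from the complex of the two partners, wherever nothing else is named. How high is the climb? The calculation gives a barrier that comes to 22.7 kcal/mol in electronic energy above the complex of the two partners at ωB97X-D/def2-TZVP//B3LYP-D3(BJ)/def2-SVP in the gas phase. What does it cost to bend each partner into its shape at the saddle point? The electronic distortion energy of partner B at B3LYP-D3(BJ)/def2-SVP in the gas phase, 19.5 kcal/mol, is larger than that of partner A, 10.5 kcal/mol. Where does the step end? The path closes with a -21.4 kcal/mol reaction energy in electronic energy between the minima at the two ends of the path at ωB97X-D/def2-TZVP//B3LYP-D3(BJ)/def2-SVP in the gas phase.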